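In `CC(C)O[C:5](=[CH:3]/[CH:11]=[CH2:9])/[CH:1]=[CH:6]\[CH3:2]>>CC(C)O[C:5](/[CH:3]=[CH:11]\[CH3:9])=[CH:1]/[CH:6]=[CH2:2]`, the bond H2-C2 has to break and the bond H2-C9 has to form. H2 starts on C2, a methyl carbon at one end of a chain of seven carbons, C2, C6, C1, C5, C3, C11 and C9, and it ends on C9, the methylene carbon at the other end. C5, the middle carbon of that chain, carries the isopropoxy group.

What happens to the bonds between those carbons? C2-C6 rises to a double bond, C1-C5 rises to a double bond and C3-C11 rises to a double bond. C6-C1 drops to a single bond, C5-C3 drops to a single bond and C11-C9 drops to a single bond. Written without labels, reactant `C=C/C=C(\C=C/C)OC(C)C` and product `C=C/C=C(\C=C/C)OC(C)C` are one and the same string. The labels alone tell reactant and product apart.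

The step drawn here, read from left to right, is a [1,7]-sigmatropic hydrogen shift.

What, then, does "the barrier" of this step mean? How high does the saddle point stand, from which starting point is the climb counted, and what becomes of the number at another level of theory? These questions come one at a time.

How high? To speak of height at all, a convention is needed: unless something else is named, an energy here is an electronic energy at ωB97M-V/def2-TZVP on geometries from B3LYP-D3(BJ)/def2-SVP in the gas phase, and a barrier is counted from the reactant at its lowest located minimum. The calculation finds for this step a 27.4 kcal/mol barrier in electronic energy above the reactant at its lowest located minimum at ωB97M-V/def2-TZVP//B3LYP-D3(BJ)/def2-SVP in the gas phase.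

From which point is the climb counted? The path itself begins in a minimum at its reactant end, and that minimum is a starting point of its own. Counted from there, the same saddle point carries a 24.2 kcal/mol barrier in electronic energy above the minimum at the reactant end of the path at ωB97M-V/def2-TZVP//B3LYP-D3(BJ)/def2-SVP in the gas phase. Both numbers belong to one saddle point, and both are correct.

Does the height depend on the level of theory? With the saddle point and the minima on both sides kept as optimised at B3LYP-D3(BJ)/def2-SVP, the barrier in electronic energy above the reactant at its lowest located minimum in the gas phase comes to 22.1 kcal/mol at B3LYP-D3(BJ)/def2-SVP, 24.8 kcal/mol at B3LYP/6-31G(d), 25.3 kcal/mol at M06-2X/6-311+G(d,p), 25.1 kcal/mol at M06-2X/6-31G(d) and 27.4 kcal/mol at ωB97M-V/def2-TZVP.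

The level of the geometry serves as the reference for the shifts. Set against B3LYP-D3(BJ)/def2-SVP, B3LYP/6-31G(d)//B3LYP-D3(BJ)/def2-SVP raises the barrier, counted from the reactant at its lowest located minimum, by 2.7 kcal/mol, both in electronic energy in the gas phase. In the same way, set against B3LYP-D3(BJ)/def2-SVP, M06-2X/6-31G(d)//B3LYP-D3(BJ)/def2-SVP raises the barrier, counted from the reactant at its lowest located minimum, by 3.0 kcal/mol, both in electronic energy in the gas phase. Likewise, set against B3LYP-D3(BJ)/def2-SVP, M06-2X/6-311+G(d,p)//B3LYP-D3(BJ)/def2-SVP raises the barrier, counted from the reactant at its lowest located minimum, by 3.2 kcal/mol, both in electronic energy in the gas phase.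

Where does the step lead? The former H2 is now bonded to C9, which has become the methyl carbon, and C2 has become the methylene carbon.

The reaction comes out with a 0.3 kcal/mol reaction energy in electronic energy between the minima at the two ends of the path at ωB97M-V/def2-TZVP//B3LYP-D3(BJ)/def2-SVP in the gas phase.

It also comes out with a 0.2 kcal/mol reaction energy in electronic energy between the minima at the two ends of the path at B3LYP-D3(BJ)/def2-SVP in the gas phase.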